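Let us start with what is on the board: `N#C/[CH:9]=[CH:3]/[CH:1]=[CH2:7].CC[CH:4]=[S:2]>>CC[C@@H:4]1[C@H:9](C#N)[CH:3]=[CH:1][CH2:7][S:2]1`. On the left, the cyano group sits on C9, at one end of the diene, and C7 at the other end is a methylene end. C3 and C1 are the two inner carbons, each carrying one hydrogen. In the partner, C4 carries the ethyl group and a hydrogen, and it is doubly bonded to S2. As drawn, from left to right, this step is a hetero-Diels-Alder reaction of a diene with a thiocarbonyl compound. Reading across the arrow, C9-C4 forms and C7-S2 forms. In the same step C4-S2 drops to a single bond, C9-C3 drops to a single bond, C1-C7 drops to a single bond, and C3-C1 rises to a double bond. On the right, the cyano group and the ethyl group stand on neighbouring ring carbons, C9 and C4, in a ring that holds S2.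

The saddle point and the minima on both sides are optimised at B3LYP-D3(BJ)/def2-SVP in the gas phase, and the calculation finds an endo transition state in which the reacting atoms form a ring of six atoms. Every other level we write up is a single point on those structures. How high is the barrier on them? What is the reaction energy? And how far do those two numbers differ from one level to the next?

Here the level is B3LYP-D3(BJ)/def2-SVP in the gas phase, energies are told in electronic energy and a barrier is measured from the separated molecules, save where something else is named. For the starting line of our list, the calculation gives a barrier of 4.1 kcal/mol at B3LYP-D3(BJ)/def2-SVP in the gas phase, in electronic energy, above the separated molecules. Directly beneath it we write a reaction energy of -36.8 kcal/mol at B3LYP-D3(BJ)/def2-SVP in the gas phase, in electronic energy, between the separate, relaxed molecules of the two sides.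

Now we keep everything about that level apart from the basis set. That line opens with a barrier of 4.4 kcal/mol at B3LYP-D3(BJ)/6-31G(d)//B3LYP-D3(BJ)/def2-SVP in the gas phase, in electronic energy, above the separated molecules. Its second entry is a reaction energy of -35.3 kcal/mol at B3LYP-D3(BJ)/6-31G(d)//B3LYP-D3(BJ)/def2-SVP in the gas phase, in electronic energy, between the separate, relaxed molecules of the two sides. How far is the barrier from our starting line? Set against B3LYP-D3(BJ)/def2-SVP, B3LYP-D3(BJ)/6-31G(d)//B3LYP-D3(BJ)/def2-SVP moves the barrier, counted from the separated molecules, by 0.3 kcal/mol: the two values count as about the same; both barriers are in electronic energy in the gas phase.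

Next on the list is B3LYP/def2-SVP. Here we note a barrier of 14.6 kcal/mol at B3LYP/def2-SVP//B3LYP-D3(BJ)/def2-SVP in the gas phase, in electronic energy, above the separated molecules. A reaction energy of -26.5 kcal/mol at B3LYP/def2-SVP//B3LYP-D3(BJ)/def2-SVP in the gas phase, in electronic energy, between the separate, relaxed molecules of the two sides completes that line. And the shift against the start? Set against B3LYP-D3(BJ)/def2-SVP, B3LYP/def2-SVP//B3LYP-D3(BJ)/def2-SVP raises the barrier, counted from the separated molecules, by 10.5 kcal/mol; both barriers are in electronic energy in the gas phase.

We then pair that method with the other basis set on our list, which makes B3LYP/6-31G(d). This line holds a barrier of 14.9 kcal/mol at B3LYP/6-31G(d)//B3LYP-D3(BJ)/def2-SVP in the gas phase, in electronic energy, above the separated molecules. Beside it stands a reaction energy of -25.0 kcal/mol at B3LYP/6-31G(d)//B3LYP-D3(BJ)/def2-SVP in the gas phase, in electronic energy, between the separate, relaxed molecules of the two sides. Where does that leave the barrier against the start? Set against B3LYP-D3(BJ)/def2-SVP, B3LYP/6-31G(d)//B3LYP-D3(BJ)/def2-SVP raises the barrier, counted from the separated molecules, by 10.8 kcal/mol; both barriers are in electronic energy in the gas phase.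

Two levels remain, M06-2X/6-31G(d) and M06-2X/def2-TZVP. The former shows a barrier of 6.8 kcal/mol at M06-2X/6-31G(d)//B3LYP-D3(BJ)/def2-SVP in the gas phase, in electronic energy, above the separated molecules. Next to it stands a reaction energy of -42.1 kcal/mol at M06-2X/6-31G(d)//B3LYP-D3(BJ)/def2-SVP in the gas phase, in electronic energy, between the separate, relaxed molecules of the two sides. What is its shift? Set against B3LYP-D3(BJ)/def2-SVP, M06-2X/6-31G(d)//B3LYP-D3(BJ)/def2-SVP raises the barrier, counted from the separated molecules, by 2.7 kcal/mol; both barriers are in electronic energy in the gas phase. The other level shows a barrier of 8.9 kcal/mol at M06-2X/def2-TZVP//B3LYP-D3(BJ)/def2-SVP in the gas phase, in electronic energy, above the separated molecules. Its second entry is a reaction energy of -38.7 kcal/mol at M06-2X/def2-TZVP//B3LYP-D3(BJ)/def2-SVP in the gas phase, in electronic energy, between the separate, relaxed molecules of the two sides. And the distance to the starting line? Set against B3LYP-D3(BJ)/def2-SVP, M06-2X/def2-TZVP//B3LYP-D3(BJ)/def2-SVP raises the barrier, counted from the separated molecules, by 4.8 kcal/mol; both barriers are in electronic energy in the gas phase.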